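In the dioxazolone `O=[c:8]1[o:4][n:3][c:5]([CH2:7]c2cccc(C(F)(F)F)c2)[o:1]1`, the ring carbon C8 carries an exocyclic carbonyl oxygen, and the ring carbon C5 carries a methylene group, C7. That methylene group also bears a benzene ring, with a trifluoromethyl group meta to the point of attachment. The heterocycle has five ring atoms: two carbons, two oxygens and one nitrogen. The step as drawn is `O=[c:8]1[o:4][n:3][c:5]([CH2:7]c2cccc(C(F)(F)F)c2)[o:1]1>>O=[C:8]=[O:4].FC(F)(F)c1cccc([CH2:7][N:3]=[C:5]=[O:1])c1`. As drawn, from left to right, this step is a loss of carbon dioxide from a dioxazolone to an isocyanate (the Lossen type). The reactant side holds that one molecule, and the product side holds two. One product is carbon dioxide, `O=[C:8]=[O:4]`, made up of C8, O4 and the former exocyclic oxygen. The other is the isocyanate `[O:1]=[C:5]=[N:3][CH2:7]c1cccc(C(F)(F)F)c1`, a chain of C7, N3, C5 and O1 with the substituted benzene ring at its C7 end. Three bonds of the reactant are gone on the product side. N3-O4 breaks and C8-O1 breaks, which opens the ring at two places and parts the C8 and O4 fragment from the N3, C5 and O1 fragment. C7-C5 breaks as well, and the methylene group no longer stands on the ring carbon. One new bond appears: C7-N3 forms, and the methylene carbon now stands on the nitrogen atom. C5-O1 rises to a double bond in the isocyanate, and O4-C8 rises to a double bond in carbon dioxide. No atom on either side carries a formal charge as drawn. In this class one molecule becomes two; the geometries, the harmonic frequencies and the energies all come from one level, B3LYP-D3(BJ)/def2-SVP in the gas phase; each reaction energy is the difference between the separate, relaxed molecules of the two sides: what the product side has, less what the reactant side has; 298.15 K, every species an ideal gas at 1 atm. The electronic reaction energy of this step, -38.7 kcal/mol, becomes -52.6 kcal/mol in free energy: the correction amounts to -13.9 kcal/mol. One molecule ends as two, so vibration has turned into free motion: the entropy term alone comes to -12.7 kcal/mol; the rest of the correction, -1.2 kcal/mol, is zero-point energy and thermal enthalpy. Across all classes, over 8,144 computed steps in which one molecule becomes two (none larger than 24 non-hydrogen atoms), the corrections centre on a median of -15.1 kcal/mol, with four in five between -17.1 kcal/mol and -13.3 kcal/mol; for a similar step of a class not counted here: take 15.1 kcal/mol off its electronic reaction energy; margin 2.0 kcal/mol. The margin is too narrow for some kinds of splitting, though, which take off about 18 kcal/mol. Counting this class alone, 256 steps give a median correction of -14.1 kcal/mol, four in five between -14.6 kcal/mol and -13.7 kcal/mol; this step lies inside that range. With the class known, take 14.1 kcal/mol off a further step's electronic reaction energy to get the one in free energy, with a margin of 0.5 kcal/mol, as far as that range reaches from the median; the two margins come from how far the corrections scatter; the error of the level itself is in neither. Worked on this step, the rule by the count of molecules gives -53.8 kcal/mol; computed: -52.6 kcal/mol; 1.2 kcal/mol apart, inside the count's margin of 2.0 kcal/mol. With the class known, -38.7 kcal/mol less 14.1 kcal/mol comes to -52.8 kcal/mol, which leaves 0.2 kcal/mol to the computed -52.6 kcal/mol, inside the class's margin of 0.5 kcal/mol; here the class's rule comes nearer.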